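A: Look at the groups around the reacting atoms in `C[N+:8](C)([O-:3])[CH2:7][C:1]#[C:2]c1ccc(C#N)cc1>>C[N:8](C)[O:3][C:2](c1ccc(C#N)cc1)=[C:1]=[CH2:7]`. On the left, N8 carries two methyl groups, a formal positive charge and O3, which has a formal negative charge. The fourth bond on N8 goes to the methylene carbon C7. C7 is joined to C1, C1 is triple-bonded to C2, and C2 carries the benzene ring with the cyano group.

B: And what has to change?

A: C2-O3 forms and C7-N8 breaks. On the right, O3 links N8 to C2, and C1 stands between C2 and C7 with a double bond on each side. C1-C7 rises to a double bond, and C2-C1, a triple bond on the left, is drawn as a double bond on the right.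

A: As drawn, from left to right, this step is a [2,3] shift of propargylamine N-oxides to O-allenyl hydroxylamines.

B: Where was the saddle point located, and how much does its barrier depend on the level?

A: The saddle point and the minima on both sides were optimised at B3LYP-D3(BJ)/def2-SVP, and every other level is a single point on those geometries. The level is B3LYP-D3(BJ)/def2-SVP in the gas phase and the energies are given in electronic energy, unless something else is named; a barrier is counted from the reactant at its lowest located minimum.

B: Then begin with the shifts. What happens if the functional keeps its name and only the basis set changes, as in B3LYP-D3(BJ)/def2-TZVP?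

A: From B3LYP-D3(BJ)/def2-SVP to B3LYP-D3(BJ)/def2-TZVP//B3LYP-D3(BJ)/def2-SVP the barrier, counted from the reactant at its lowest located minimum, rises by 3.4 kcal/mol; both barriers are in electronic energy in the gas phase.

B: And M06-2X/6-311+G(d,p), where both parts of the name differ from those of the starting level?

A: From B3LYP-D3(BJ)/def2-SVP to M06-2X/6-311+G(d,p)//B3LYP-D3(BJ)/def2-SVP the barrier, counted from the reactant at its lowest located minimum, rises by 10.7 kcal/mol; both barriers are in electronic energy in the gas phase.

B: What are the barriers themselves, in the same order of levels?

A: On the geometries optimised at B3LYP-D3(BJ)/def2-SVP, the saddle point's and those of the minima on both sides, the barrier in electronic energy above the reactant at its lowest located minimum in the gas phase comes to 11.2 kcal/mol at B3LYP-D3(BJ)/def2-SVP, 14.6 kcal/mol at B3LYP-D3(BJ)/def2-TZVP and 21.9 kcal/mol at M06-2X/6-311+G(d,p).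

B: Now the two ends of the step. How far apart do the reactant and the product lie at each level?

A: At the level of the geometries, the step has a reaction energy between the reactant and the product, each at its lowest located minimum, in electronic energy at B3LYP-D3(BJ)/def2-SVP in the gas phase that comes to -20.7 kcal/mol.

B: And with the basis set changed?

A: There the step has a reaction energy between the reactant and the product, each at its lowest located minimum, in electronic energy at B3LYP-D3(BJ)/def2-TZVP//B3LYP-D3(BJ)/def2-SVP in the gas phase that comes to -14.7 kcal/mol.

B: And at the remaining level?

A: That level brings a reaction energy between the reactant and the product, each at its lowest located minimum, in electronic energy at M06-2X/6-311+G(d,p)//B3LYP-D3(BJ)/def2-SVP in the gas phase that comes to -12.4 kcal/mol.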